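Two bonds carry the change in `CC(C)[N@@H+:2]([O-:8])[CH2:4]C>>CC(C)[NH:2][O:8][CH2:4]C`: C4-O8 forms and C4-N2 breaks. The class of this step gathers steps that start from one molecule, drawn from a public data set and recomputed at one level, in each of which, as here, a carbon-oxygen bond forms and a carbon-nitrogen bond breaks. The sorting looks at the changing bonds and at which of them share an atom, at nothing beyond in the molecule; the members hold up to 10 non-hydrogen atoms. The reactant, `C[CH2:4][N@H+:2]([O-:8])C(C)C`, is one overall neutral molecule of seven non-hydrogen atoms, with formal charges of opposite sign on two neighbouring atoms. N2 carries the positive formal charge and four different substituents: a hydrogen, an isopropyl group, O8 and an ethyl group attached through its methylene carbon C4. N2 is a stereocentre, and the drawing specifies its configuration. O8 carries the negative formal charge and has N2 as its sole bonded neighbour. C4 bears two hydrogens and the methyl carbon of the ethyl group, and N2 is its fourth bonded neighbour. The atoms C4, N2 and O8 make a chain with N2 in the middle, and the new bond joins the two ends of that chain. The product, `C[CH2:4][O:8][NH:2]C(C)C`, is an isomer of the reactant in which C4 bears O8 in place of N2 and O8 links C4 to N2. N2 now has three substituents and no formal charge, O8 has no formal charge either, and the drawing gives N2 no configuration. In this class one molecule passes through the saddle point; level, geometries and harmonic frequencies: B3LYP-D3(BJ)/def2-SVP; an ideal gas, 298.15 K, 1 atm; barriers count from the minimum at the reactant end of the path. Zero-point energy, thermal enthalpy and entropy all change on the way up; the first two changes, and minus the temperature times the third, make the electronic barrier a free energy of activation. This step's barrier: 60.6 kcal/mol in electronic energy, 57.8 kcal/mol in free energy; the correction is -2.8 kcal/mol. By itself the entropy term is -0.6 kcal/mol: on one molecule's way to the saddle point, translation and nearly all rotation stay as they were. In the 137 steps counted for this class the median correction is -2.3 kcal/mol, four in five from -3.4 kcal/mol to -0.6 kcal/mol; this step's correction lies inside that range. For a further step of the class: its electronic barrier less 2.3 kcal/mol, margin 1.7 kcal/mol: enough in at least four of five counted steps. The rule's answer for this step is 58.3 kcal/mol, the calculated barrier 57.8 kcal/mol; they part by 0.5 kcal/mol: inside the margin.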